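Let us start with what is on the board. On one side we have `Oc1ccc(-[c:3]2[n:4][n:8][cH:5][n:10][n:7]2)cc1`, a six-membered ring of C3, N4, N8, C5, N10 and N7. C3 carries the para-hydroxyphenyl group, C5 carries a hydrogen, and each of these two carbons sits between two ring nitrogens. On the other side we have `[CH:2]#[CH:6]`, with C2 and C6 each bearing one hydrogen. We write out the whole step with its labels: `Oc1ccc(-[c:3]2[n:4][n:8][cH:5][n:10][n:7]2)cc1.[CH:2]#[CH:6]>>Oc1ccc([C@@:3]23[N:4]=[N:8][C@@H:5]([N:10]=[N:7]2)[CH:6]=[CH:2]3)cc1`. The step drawn here, read from left to right, is a Diels-Alder reaction of an azine with an alkyne.

Reading across the arrow, we see two bonds form, C3-C2 and C5-C6. C3 and C5 become the bridgehead carbons of a bicycle, each with four bonds. N4-N8 rises to a double bond, and N7-N10 rises to a double bond as well. C3-N4, C3-N7, N8-C5 and N10-C5 each drop to a single bond. C2 and C6 stay joined, by a double bond as drawn.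

Let us hear what a forecaster made of these same drawings. The forecaster pictured a path in one stage, with both new bonds partly formed at a single transition state. The forecaster reasoned that the hydroxyphenyl group on C3 would push C5-C6 to form ahead of C3-C2. It judged that the transition state would be central, since the ring would have to be disrupted before the barrier is passed. The forecaster guessed a barrier height for this ring meeting a plain alkyne.

Now we walk the path from the reactant end. For the energies, what follows is electronic energy at B3LYP-D3(BJ)/def2-SVP in the gas phase, with each barrier counted from the complex of the two partners, wherever nothing else is named. For the bonds, the bond orders are of Wiberg's kind, in the IAO basis. Our eyes go to C3 and C2, and to C5 and C6, the two pairs of atoms that end up bonded. Once 25% of the stretch of the path in which the bonds change lies behind, the electronic energy at B3LYP-D3(BJ)/def2-SVP in the gas phase has come to 15.6 kcal/mol above the complex of the two partners; C3-C2 measures 2.41 Å (bond order 0.13), C5-C6 measures 2.29 Å (0.17).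

Where does the transition state lie? 43% of the stretch of the path in which the bonds change lies before the transition state. The blind forecast that the transition state would be central does not hold: early or late is judged here by the bond orders: on average the two forming bonds have come 32% of their way at the transition state (early under 40%, late over 60%), which makes it early; the place on the way, in per cent of the stretch, is a second measure.

How high is the saddle? The calculation has a barrier of 21.4 kcal/mol at ωB97M-V/def2-TZVP//B3LYP-D3(BJ)/def2-SVP in the gas phase, in electronic energy, above the complex of the two partners. Beside it we write a barrier of 19.6 kcal/mol at B3LYP-D3(BJ)/def2-SVP in the gas phase, in electronic energy, above the complex of the two partners. The blind forecast of 20.0 kcal/mol for the barrier in electronic energy above the complex of the two partners at B3LYP-D3(BJ)/def2-SVP in the gas phase lies 0.4 kcal/mol over the calculated value and counts as a hit.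

Do C3-C2 and C5-C6 change together or one after the other? C5-C6 reaches half of its change at 52% of the stretch of the path in which the bonds change, and C3-C2 reaches half of its change at 59% of that stretch. The blind forecast that C5-C6 would change before C3-C2 along the path has the numbers leaning its way: they put C5-C6 ahead, though not by enough on every measure for a firm call. For the overall shape of the path, the forecast that the path would run in one stage holds: along the path the bonds change in one stage.

We return to C3 and C2, and to C5 and C6, once more. Once 98% of the stretch of the path in which the bonds change lies behind, the electronic energy at B3LYP-D3(BJ)/def2-SVP in the gas phase has come to 26.5 kcal/mol below the complex of the two partners; C3-C2 measures 1.61 Å (bond order 0.95), C5-C6 measures 1.53 Å (1.00).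

From the point at 98% of that stretch the energy has 4.5 kcal/mol yet to fall to the minimum at the product end of the path. The step carries a -31.0 kcal/mol reaction energy at B3LYP-D3(BJ)/def2-SVP in the gas phase, in electronic energy, between the minima at the two ends of the path.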